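`COC(=O)C[N+:4](=[CH2:2])[O-:6].N#CC[CH:9]=[CH2:3]`

Two bonds have to be made here: C2-C9 forms and O6-C3 forms. Nothing has to be cut outright. The starting materials are `COC(=O)C[N+:4](=[CH2:2])[O-:6]`, which carries a methylene carbon C2 doubly bonded to a positively charged N4 with a negatively charged O6 on that nitrogen, and `N#CC[CH:9]=[CH2:3]`, a terminal alkene whose inner carbon C9 carries the cyanomethyl arm and whose outer carbon is C3. The product is `COC(=O)C[N:4]1[CH2:2][C@@H:9](CC#N)[CH2:3][O:6]1`, a saturated ring of five atoms holding N4 and O6 side by side. In the drawn structures C2-N4 drops to a single bond, and C9-C3 drops to a single bond as well. The ester arm on N4 and the cyano group stay as they are. At the transition state the reacting atoms form a ring of five atoms, and the arrangement is exo.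

What does a chemist want to know from this? How high is the climb? Where on the path does the transition state lie? How far have the two new bonds come at that point, and do they change in one go or in separate phases?

Two conventions are needed ahead of any numbers. For the energies, the level is B3LYP-D3(BJ)/def2-SVP in the gas phase and the energies are given in electronic energy, unless something else is named; a barrier is counted from the complex of the two partners. For the bonding, by bond order is meant the Wiberg bond order in the IAO basis, by charge the IAO charge.

Now walk the path from the reactant end. The thing to look at is the pair of gaps, from C2 to C9 and from O6 to C3, where the ring will close. In the calculation, at 4% of the stretch of the path in which the bonds change the electronic energy at B3LYP-D3(BJ)/def2-SVP in the gas phase is 8.3 kcal/mol above the complex of the two partners, with C2-C9 at 2.82 Å (bond order 0.05), O6-C3 at 2.56 Å (0.06).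

Where is the top? The computed path says that the transition state lies at 52% of the stretch of the path in which the bonds change. Right beside it there is a point worth reading for the same two gaps: at 51% of the stretch of the path in which the bonds change the electronic energy at B3LYP-D3(BJ)/def2-SVP in the gas phase is 17.8 kcal/mol above the complex of the two partners, with C2-C9 at 2.20 Å (bond order 0.38), O6-C3 at 2.12 Å (0.35). On how the two new bonds stand against one another there, C2-C9 and O6-C3 are about equally far along at the transition state. As to its character, judged by how far the bond changes have come, the transition state is early.

The next thing to ask is where each new bond passes the midpoint of its own change. For the carbon-carbon bond, C2-C9 reaches half of its change at 58% of the stretch of the path in which the bonds change. For the oxygen-carbon bond, O6-C3 reaches half of its change at 61% of that stretch. On the question of phases, along the path the bonds change in one stage.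

Past the top, look again at the two closing contacts, now on the product side: at 74% of the stretch of the path in which the bonds change the electronic energy at B3LYP-D3(BJ)/def2-SVP in the gas phase is 9.9 kcal/mol above the complex of the two partners, with C2-C9 at 1.89 Å (bond order 0.73), O6-C3 at 1.88 Å (0.65).

That leaves the height of the climb. The path itself has a barrier in electronic energy above the complex of the two partners at B3LYP-D3(BJ)/def2-SVP in the gas phase that comes to 17.9 kcal/mol. A second energy evaluation on the same geometries yields a barrier in electronic energy above the complex of the two partners at ωB97M-V/def2-TZVP//B3LYP-D3(BJ)/def2-SVP in the gas phase that comes to 20.8 kcal/mol.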